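The first thought on seeing `[H]/N=[CH:9]/[C:7](=C)C.C[NH:1]N>>C=[C:7](C)[N:1](C)N.N=[CH2:9]` would be of a four-centre exchange. The forecaster pictured a four-membered array of N1, H1, C9 and C7 with two sigma bonds swapped for two new ones. The forecaster reasoned that no pi system would relay the electrons and that orbital overlap at the transition state should be poor. The forecaster concluded that the barrier should exceed that of a six-centre pericyclic shift. The groups around the reacting atoms were thought to do little to help. C7 should have to pyramidalize somewhat to accept N1. C9 should be an unactivated acceptor of H1. The amino group on N1 might give some extra push toward C7. The forecaster judged that a carbon-carbon bond and a nitrogen-hydrogen bond would be traded for a weaker carbon-nitrogen bond and a carbon-hydrogen bond. The conjugation between the alkene and the imine should be lost as well. The forecaster concluded that the step would cost energy and that the transition state would be late, resembling the products. The migrating hydrogen should then stand close to C9 and should be well separated from N1.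

Partner A is `C[NH:1]N`, which bears N1 and H1, and partner B is `[H]/N=[CH:9]/[C:7](=C)C`, which bears C7 and C9. In partner B, C7 carries a methyl group and a methylene end and is joined to C9, the carbon of the imine. In partner A, N1 carries a methyl group and an amino group besides H1. The drawn products show N1 attached to C7 and the former H1 attached to C9.

In the calculation, the path runs in one stage, and the transition state carries a single imaginary frequency of 507i cm-1. Of the stretching in that mode, H1-C9 makes up 81% of the stretching of the four forming and breaking bonds in the imaginary mode. The new bond to hydrogen ends the path as H1-C9 measuring 1.10 Å at the product end of the path, and the optimised transition state has H1-C9 measuring 1.97 Å at the transition state. The forecast of 1.30 Å for H1-C9 is 0.67 Å shorter than the calculated value. The bond that supplies the hydrogen starts as N1-H1 measuring 1.02 Å at the reactant end of the path and stands at the saddle as N1-H1 measuring 1.06 Å at the transition state. For this bond to nitrogen, the forecast of 1.35 Å for N1-H1 is 0.29 Å longer than the calculated value. Between the heavy atoms, the bond that breaks starts as C7-C9 measuring 1.47 Å at the reactant end of the path and reaches C7-C9 measuring 2.28 Å at the transition state. The bond that forms there stands at N1-C7 measuring 1.51 Å and ends as N1-C7 measuring 1.40 Å at the product end of the path.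

Lengths alone leave open how far each bond has travelled, and bond orders address that question. In what follows, charges are IAO charges and bond orders are Wiberg bond orders in the IAO basis, at B3LYP-D3(BJ)/def2-SVP. Between the heavy atoms, N1-C7 stands at 79% of its change in bond order at the transition state, and C7-C9 stands at 75% of its change in bond order. For the hydrogen in transit, H1-C9 stands at 12% of its change in bond order, and N1-H1 stands at 15% of its change in bond order. Over the whole array, the four forming and breaking bonds have made 45% of their change in bond order on average, with a synchronicity of 0.53 at the transition state. The blind forecast that the transition state would be late does not hold: the transition state is central.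

The energy of this geometry is the remaining question. Here, unless something else is named, an energy here is an electronic energy at ωB97M-V/def2-TZVP on geometries from B3LYP-D3(BJ)/def2-SVP in the gas phase, and a barrier is counted from the separated molecules. Split by partner, the 5.2 kcal/mol of electronic energy to distort partner A, the 107.1 kcal/mol of electronic energy to distort partner B and the electronic interaction energy of -33.6 kcal/mol between them add up to the barrier of 78.7 kcal/mol in electronic energy above the separated molecules at B3LYP-D3(BJ)/def2-SVP in the gas phase. The climb to the transition state on the reference energies comes out as an 82.0 kcal/mol barrier in electronic energy above the separated molecules at ωB97M-V/def2-TZVP//B3LYP-D3(BJ)/def2-SVP in the gas phase. The blind forecast of 62.0 kcal/mol for the barrier in electronic energy above the separated molecules at ωB97M-V/def2-TZVP//B3LYP-D3(BJ)/def2-SVP in the gas phase lies 20.0 kcal/mol under the calculated value.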